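`C1CC1[NH2+:8][BH3-:6].C1CC1[CH:7]=[O:5]>>C1CC1[NH:8][BH2:6].C1CC1[CH2:7][OH:5]`

`C1CC1[NH2+:8][BH3-:6].COC[CH:7]=[O:5]>>C1CC1[NH:8][BH2:6].COC[CH2:7][OH:5]`

The two reactions shown share their class: either one, taken from left to right as drawn, is a transfer of two hydrogens from an amine borane to a carbonyl group.

Same in both: the left-hand side holds one amine borane, with a cyclopropyl ring on N8. N8 carries H8 and a positive formal charge, and B6 carries H6 and a negative formal charge. Beside it stands an aldehyde, with C7 double-bonded to O5. The right-hand side holds two neutral molecules: the boron-nitrogen compound, which has lost H6 and H8 and both formal charges, and an alcohol, with the former H6 on C7 and the former H8 on O5. Two bonds form and two break, the same ones in both members. H8-O5 and H6-C7 form. H8-N8 and B6-H6 break. C7-O5 drops to a single bond. The one change of group is on C7. In the cyclopropyl member, C7 is bonded directly to a carbon of a three-membered ring, a second cyclopropyl ring beside the one on N8. In the methoxymethyl member, C7 is bonded directly to a methylene carbon that carries a methoxy group. Its ether oxygen lies two bonds from C7 and its methyl carbon three. On both sides of each reaction, the group sits on C7, an atom whose bonds change.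

What is compared throughout is the electronic reaction energy at B3LYP-D3(BJ)/def2-SVP; right-hand side less left-hand side, taken between the separate, relaxed molecules of the two sides: that is either member's reaction energy; the four numbers rest on the structures optimised in the gas phase; which member has the lower, that is the more negative, reaction energy is said only for differences above 1.0 kcal/mol.

In the gas phase the reaction energy of the cyclopropyl member is -18.0 kcal/mol and that of the methoxymethyl member -25.5 kcal/mol; the two differ by 7.5 kcal/mol, with the methoxymethyl member the lower.

The reaction energies in a conductor-like polarizable continuum model of toluene are -13.9 kcal/mol (the cyclopropyl member) and -20.6 kcal/mol (the methoxymethyl member), so that the methoxymethyl member lies 6.7 kcal/mol lower.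

Subtracting the cyclopropyl member's reaction energy from the methoxymethyl member's gives the energy of a formal exchange: the methoxymethyl member's reaction forwards, the cyclopropyl member's backwards.

The cyclopropyl member's reaction energy shifts by +4.1 kcal/mol between the gas phase and the conductor-like model of toluene; the methoxymethyl member's shifts by +4.9 kcal/mol; the difference between the two changes by 0.8 kcal/mol, from -7.5 kcal/mol to -6.7 kcal/mol.

For 271 pairs from 249 reactions of the class, the median shift of a reaction energy is 5.8 kcal/mol in size, the median change of a difference 0.4 kcal/mol; eight in ten differences change by 0.7 kcal/mol or less; of 198 pairs with a lower member in the gas phase, that member is still the lower in the conductor-like model of toluene in 190, the other one in none, and the call is too close in 8; this pair is part of that count.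

If the pair is a new one of this class, the difference in the gas phase is kept as the estimate in the conductor-like model of toluene, with 0.7 kcal/mol either way covering eight cases out of ten; in 190 of the 198 ranked pairs the lower member stays the same; for a single reaction energy the median shift is 5.8 kcal/mol, two times the difference's 0.4 kcal/mol or more; agreement between the two settings is counted; the accuracy of the continuum model is a separate matter.

This pair's own difference changes by 0.8 kcal/mol between the two settings, outside the rule's 0.7 kcal/mol; and the methoxymethyl member keeps the lower reaction energy from the gas phase to the conductor-like model of toluene.

How often such an estimate holds was counted on some computed cases of the class; for further cases it may hold less often.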